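`Fc1cccc([N:5]=[N+:3]=[N-:1])c1.c1coc([C:7]#[CH:9])n1`

N5-C7 and N1-C9 are the two new bonds that have to be made in `Fc1cccc([N:5]=[N+:3]=[N-:1])c1.c1coc([C:7]#[CH:9])n1>>Fc1cccc(-[n:5]2[n:3][n:1][cH:9][c:7]2-c2ncco2)c1`. Nothing is drawn as breaking: the atoms of C7-C9 and of N3-N1 stay joined in the product. N5 carries the fluorinated benzene ring, and C7 carries the oxazole ring. The step drawn here, read from left to right, is a 1,3-dipolar cycloaddition of an azide to an alkyne.

What has to be known before anyone quotes a barrier for this step? Three things: how high the saddle point lies, in which kind of energy, and from which zero the count begins. A bare figure answers the first of these and leaves the other two open.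

A convention comes first: unless something else is named, an energy here is an electronic energy at ωB97M-V/def2-TZVP on geometries from B3LYP-D3(BJ)/def2-SVP in the gas phase and a barrier is counted from the separated molecules. On that convention the step has a barrier of 18.3 kcal/mol above the separated molecules, in electronic energy at ωB97M-V/def2-TZVP//B3LYP-D3(BJ)/def2-SVP in the gas phase.

Can the vibrations be left out of the account? Their zero-point share brings the step to a barrier of 18.7 kcal/mol above the separated molecules, in electronic energy with zero-point energy at ωB97M-V/def2-TZVP//B3LYP-D3(BJ)/def2-SVP in the gas phase. The thermal terms come next, and the saddle point then stands at a barrier of 18.5 kcal/mol above the separated molecules, in enthalpy at ωB97M-V/def2-TZVP//B3LYP-D3(BJ)/def2-SVP in the gas phase. A sceptic asks for the free energy as well, which gives a barrier of 30.8 kcal/mol above the separated molecules, in free energy (harmonic, 1 atm) at ωB97M-V/def2-TZVP//B3LYP-D3(BJ)/def2-SVP in the gas phase.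

How far can a harmonic picture be trusted for the softest vibrations? The treatment of low modes after Grimme gives each vibration an entropy between that of a harmonic oscillator and that of a free rotor, nearer the rotor the softer the vibration, while zero-point energy and enthalpy stay harmonic. With that treatment the calculation has a barrier of 32.4 kcal/mol above the separated molecules, in free energy (low modes after Grimme, 1 atm) at ωB97M-V/def2-TZVP//B3LYP-D3(BJ)/def2-SVP in the gas phase.

The standard state is still open. Under the other choice, the harmonic treatment comes to a barrier of 29.0 kcal/mol above the separated molecules, in free energy (harmonic, 1 M) at ωB97M-V/def2-TZVP//B3LYP-D3(BJ)/def2-SVP in the gas phase. The treatment of low modes comes, under that same choice, to a barrier of 30.5 kcal/mol above the separated molecules, in free energy (low modes after Grimme, 1 M) at ωB97M-V/def2-TZVP//B3LYP-D3(BJ)/def2-SVP in the gas phase.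

Is the starting point itself beyond question? The two partners also form a complex, and that minimum is a zero of its own. Measured from there, the step has a barrier of 24.6 kcal/mol above the complex of the two partners, in electronic energy at ωB97M-V/def2-TZVP//B3LYP-D3(BJ)/def2-SVP in the gas phase. The same complex is the zero of a barrier of 25.6 kcal/mol above the complex of the two partners, in free energy (low modes after Grimme, 1 atm) at ωB97M-V/def2-TZVP//B3LYP-D3(BJ)/def2-SVP in the gas phase. How far apart do the two zeros lie? Counted from the complex of the two partners the barrier in electronic energy at B3LYP-D3(BJ)/def2-SVP in the gas phase is 8.0 kcal/mol higher than counted from the separated molecules. The depth of the complex is no sharp number here: in a double-zeta basis close partners borrow each other's basis functions, and that lowers both the complex and the transition state by a few kcal/mol against the separated molecules.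

Where does the step lead? The path shows a -65.3 kcal/mol reaction energy between the minima at the two ends of the path, in electronic energy at ωB97M-V/def2-TZVP//B3LYP-D3(BJ)/def2-SVP in the gas phase. It also shows a -62.9 kcal/mol reaction energy between the minima at the two ends of the path, in electronic energy at B3LYP-D3(BJ)/def2-SVP in the gas phase.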